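Which bonds have to be made and broken in `CC[c:7]1o[cH:8][cH:6][cH:5]1.Clc1ccccc1[CH:3]=[O:2]>>CC[C@@:7]12O[C@@H:8]([CH:6]=[CH:5]1)[C@@H:3](c1ccccc1Cl)[O:2]2`? Look at the labels and you can answer that yourself. C8-C3 forms and C7-O2 forms. For the breaking, go to the double bonds as drawn: C8-C6 drops to a single bond, C5-C7 drops to a single bond, and C3-O2 drops to a single bond, while C6-C5 rises to a double bond. What do these atoms carry? C7 bears the ethyl group and stands next to the ring oxygen, C8 stands on the other side of that oxygen, and C3 is the aldehyde carbon with the chlorophenyl group on it. In the product, C7 holds two oxygens, the ring oxygen and O2. The step drawn here, read from left to right, is a hetero-Diels-Alder reaction of a diene with a heterodienophile.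

Where was the geometry found? The saddle point and the minima on both sides were optimised at B3LYP-D3(BJ)/def2-SVP. At this saddle point the reacting atoms form a ring of six atoms, and its shape is endo. Every other level you meet today is a single point on those same geometries. Two questions now stand open for you. What does each of those levels do to the barrier? And how high is the barrier at each of them?

Unless the sentence names something else, read every energy as electronic energy at B3LYP-D3(BJ)/def2-SVP in the gas phase and every barrier as measured from the separated molecules. Now the shifts, one level at a time. Take the first single point: from B3LYP-D3(BJ)/def2-SVP to M06-2X/6-311+G(d,p)//B3LYP-D3(BJ)/def2-SVP the barrier, counted from the separated molecules, moves by 0.4 kcal/mol: the two values count as about the same; both barriers are in electronic energy in the gas phase. Then the second: from B3LYP-D3(BJ)/def2-SVP to ωB97X-D/6-311+G(d,p)//B3LYP-D3(BJ)/def2-SVP the barrier, counted from the separated molecules, rises by 1.9 kcal/mol; both barriers are in electronic energy in the gas phase. And the third: from B3LYP-D3(BJ)/def2-SVP to ωB97X-D/def2-TZVP//B3LYP-D3(BJ)/def2-SVP the barrier, counted from the separated molecules, rises by 3.8 kcal/mol; both barriers are in electronic energy in the gas phase.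

And the barriers themselves? With the geometry's own level in front and the others in the same order, on the geometries optimised at B3LYP-D3(BJ)/def2-SVP, the saddle point's and those of the minima on both sides, the barrier in electronic energy above the separated molecules in the gas phase comes to 18.5 kcal/mol at B3LYP-D3(BJ)/def2-SVP, 18.9 kcal/mol at M06-2X/6-311+G(d,p), 20.4 kcal/mol at ωB97X-D/6-311+G(d,p) and 22.3 kcal/mol at ωB97X-D/def2-TZVP.

One question remains: how do the two sides of the step stand to each other? On one side you have `CCc1ccco1` and `O=Cc1ccccc1Cl`, on the other `CC[C@]12C=C[C@H](O1)[C@@H](c1ccccc1Cl)O2`. Between them the calculation gives a reaction energy of 4.0 kcal/mol in electronic energy between the separate, relaxed molecules of the two sides at B3LYP-D3(BJ)/def2-SVP in the gas phase. Next comes a reaction energy of -0.5 kcal/mol in electronic energy between the separate, relaxed molecules of the two sides at M06-2X/6-311+G(d,p)//B3LYP-D3(BJ)/def2-SVP in the gas phase. Then you write down a reaction energy of 1.8 kcal/mol in electronic energy between the separate, relaxed molecules of the two sides at ωB97X-D/6-311+G(d,p)//B3LYP-D3(BJ)/def2-SVP in the gas phase. The line closes with a reaction energy of 3.6 kcal/mol in electronic energy between the separate, relaxed molecules of the two sides at ωB97X-D/def2-TZVP//B3LYP-D3(BJ)/def2-SVP in the gas phase.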